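I start with what is drawn. The reactant is `C[C:9](=O)[NH:6][CH2:5][NH2:8]`. C9 is a carbonyl carbon. It carries a methyl group, an oxygen and the nitrogen N6. N6 bears one hydrogen and is joined to the methylene carbon C5. C5 is joined to N8, a terminal amino group. I walk the chain: C9, N6, C5, N8. Four atoms in a row.

Now the products, `[NH:6]=[CH2:5]` and `C[C:9](=O)[NH2:8]`. The acetyl group has moved to N8. N6 and C5 stay joined and leave as a fragment of their own. I list the changes. C9-N8 forms. N6-C9 breaks. C5-N8 breaks. C5-N6 rises to a double bond. If N8 reaches C9, the four atoms close a ring, and the reacting atoms do form a ring of four atoms at the transition state.

What would one expect from the drawing alone? The forecaster reasoned that N8 should attack the carbonyl carbon as a nucleophile. It reasoned that donation from N6 into the carbonyl group would blunt this attack. The small ring was expected to force poor angles on the attack. With no surrounding medium to take up charge, the climb was expected to be costly. For the sequence, the forecaster pictured addition as the opening move, so that C9-N8 would be built up and N6-C9 would lengthen only afterwards. The path should therefore show an addition phase and then a fragmentation phase, still over one saddle. The forecaster thought that this saddle would sit near the middle of the overall change.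

Now I follow the path itself. Two conventions before any value. For the energies, the level is B3LYP-D3(BJ)/def2-SVP in the gas phase and the energies are given in electronic energy, unless something else is named; a barrier is counted from the minimum at the reactant end of the path. For the bonds, bond orders are Wiberg bond orders in the IAO basis.

I look at the reactant end and ask where N8 stands relative to C9. In the calculation, 3% into the stretch of the path in which the bonds change, the electronic energy at B3LYP-D3(BJ)/def2-SVP in the gas phase stands at 21.8 kcal/mol above the minimum at the reactant end of the path; C9-N8 is 2.37 Å long (bond order 0.04), N6-C9 is 1.43 Å long (1.03), C5-N8 is 1.46 Å long (1.02).

Next I want the top. For its place, the transition state lies at 61% of the stretch of the path in which the bonds change. On that position, the blind forecast that the transition state would be central holds: judged by how far the bond changes have come, the transition state is central.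

What do the three bonds look like at the top? There, 61% into the stretch of the path in which the bonds change, the electronic energy at B3LYP-D3(BJ)/def2-SVP in the gas phase stands at 68.1 kcal/mol above the minimum at the reactant end of the path; C9-N8 is 1.60 Å long (bond order 0.75), N6-C9 is 2.04 Å long (0.34), C5-N8 is 1.76 Å long (0.59).

Then the question of sequence. I take the midpoints of the changes one by one. On the forming side, C9-N8 reaches half of its change at 50% of the stretch of the path in which the bonds change. For the old amide bond, N6-C9 reaches half of its change at 46% of that stretch. The blind forecast that C9-N8 would change before N6-C9 along the path does not hold: along the path N6-C9 and C9-N8 change together. As to how the path is divided, the forecast that the path would run in two stages does not hold: the path has a single stage.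

Now the height. The path's own top gives a 68.1 kcal/mol barrier in electronic energy above the minimum at the reactant end of the path at B3LYP-D3(BJ)/def2-SVP in the gas phase. Single-point energies on the same geometries give a 69.2 kcal/mol barrier in electronic energy above the minimum at the reactant end of the path at ωB97M-V/def2-TZVP//B3LYP-D3(BJ)/def2-SVP in the gas phase. Regarding the height, the blind forecast of 40.0 kcal/mol for the barrier in electronic energy above the minimum at the reactant end of the path at B3LYP-D3(BJ)/def2-SVP in the gas phase was 28.1 kcal/mol too low.

What remains is the product end. I check whether the acetyl group sits on N8 and whether the imine fragment is free. Near the end of the stretch, 98% into the stretch of the path in which the bonds change, the electronic energy at B3LYP-D3(BJ)/def2-SVP in the gas phase stands at 34.9 kcal/mol above the minimum at the reactant end of the path; C9-N8 is 1.40 Å long (bond order 1.10), N6-C9 is 2.52 Å long (0.02), C5-N8 is 2.36 Å long (0.06).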